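The step is drawn as `C([CH:7]=[CH2:6])Oc1ccc2c(OCC(OC)(Cc3c-2cc(c(c3)O)O)OC)[c:2]1>>O1c2[c:2]3[C@@H:7](COc3ccc2-c2cc(O)c(cc2CC(C1)(OC)OC)O)[CH2:6]`. On the left, C2 is a benzene ring carbon that carries no hydrogen and bears the radical. Both of its ring neighbours carry an oxygen. One of these is the ether oxygen of the allyl group; the other belongs to the ring that holds the carbon with two methoxy groups. The two hydroxy groups stand on the second benzene ring. In the allyl group, a methylene on oxygen is bonded to C7, and C7 is double-bonded to the terminal carbon C6.

The reaction is a five-membered ring closure by an aryl radical on an allyl group.

One bond forms, C7-C2, and the new ring runs through C2, C7, the methylene, the ether oxygen and the ring carbon bearing that oxygen. No bond breaks as drawn. C6-C7 becomes a single bond, and C6 bears the radical in the product.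

How long is the forming bond at the saddle point, and how much has the double bond changed there? The allyl group has C6-C7 at 1.32 Å in the path's first minimum. The calculation returns C7-C2 measuring 2.37 Å at the transition state and C6-C7 at 1.34 Å at the saddle. The ring-closed structure has C7-C2 at 1.52 Å at the path's product end and C6-C7 at 1.49 Å at the end of the path.

How high is the barrier, and how does the product side compare in energy? For these questions, counting starts at the starting minimum, with gas-phase free energy (298 K and 1 atm, low modes treated after Grimme). Behind the energies and geometries stands OrbMol v2, a neural network potential. The closure of the ring has a barrier of 3.4 kcal/mol. For the step as a whole, the calculation yields a -35.1 kcal/mol reaction energy, from start to end of the path. The path started from a single initial conformer. The potential imitates ωB97M-V with def2-TZVPD.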